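Which bonds have to be made and changed in the step `C[C:4]#[N+:2][CH-:7]/[C:1](C)=[N:8]/c1ccc(C(F)(F)F)cc1>>C[c:4]1[n:2][cH:7][c:1](C)[n:8]1-c1ccc(C(F)(F)F)cc1`, and how high is its barrier? As drawn, from left to right, this step is a ring closure of a C-imidoyl nitrile ylide to an imidazole. The one bond to be made is C4-N8; three others, C4-N2, C7-C1 and C1-N8, change their order, and none is cut outright.

The reactant is an open chain with the backbone C4, N2, C7, C1, N8. C4 carries a methyl group and is joined to N2 by a triple bond. N2 bears the formal positive charge and has no substituent beyond its neighbours C4 and C7. C7 bears the formal negative charge and one hydrogen, so the neutral molecule holds its two formal charges on adjacent atoms. C1 carries the second methyl group, with a single bond to C7 and a double bond to N8. N8 carries the aryl group, a phenyl ring with a trifluoromethyl group para to the nitrogen.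

The two ends of the chain, C4 and N8, are the atoms that meet, and C4-N8 is the new bond. C4-N2 is drawn triple in the reactant and double in the product. C7-C1 rises to a double bond. C1-N8 drops to a single bond. The link between N2 and C7 is drawn single on both sides.

The new bond closes a five-membered ring, and both formal charges are gone: N8 now bears three carbon substituents, C4 and C1 among them, and N2 is a neutral ring nitrogen.

On geometries from B3LYP-D3(BJ)/def2-SVP throughout: electronic energies in the gas phase, with barriers from the reactant at its lowest located minimum. From M06-2X/def2-TZVP to ωB97M-V/def2-TZVP this step's barrier goes from 2.0 kcal/mol to 0.8 kcal/mol: by -1.2 kcal/mol. The class's own record, 42 steps computed alike: a median move of -1.4 kcal/mol, eight of ten from -1.8 kcal/mol to +0.9 kcal/mol: this step lies inside that span. What to allow for on a next step of this class computed alike: 2.3 kcal/mol around the barrier at M06-2X/def2-TZVP with the class's median added, as in eight of ten or more of these steps. On this step itself 2.0 kcal/mol with the median added gives 0.6 kcal/mol, 0.2 kcal/mol from the 0.8 kcal/mol at ωB97M-V/def2-TZVP: within that allowance; taken as it is, the barrier at M06-2X/def2-TZVP misses that at ωB97M-V/def2-TZVP by 1.2 kcal/mol; this step is itself among the 42 steps counted.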